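The starting molecule is an amide-like chain: a vinyl group on a carbonyl carbon, that carbon bound to an imine nitrogen, and the imine carbon carrying an amino group and one hydrogen. The whole step is `C=C[C:8](=O)/[N:6]=[CH:9]/N>>C=C[CH:8]=O.N[C:9]#[N:6]`. It splits into an unsaturated aldehyde and a nitrile bearing the amino group. C8-H9 forms, C9-H9 breaks and C8-N6 breaks, and the reacting atoms make a ring of four at the transition state. On the far side of the C8-N6 cleavage, where the path ends, the product molecules lie side by side in one complex.

Reactant end of the path, transition state, product end: in that order, the Wiberg orders (IAO basis, at B3LYP-D3(BJ)/def2-SVP) of the bonds that change: C8-H9 0.00, 0.39, 0.90; C9-H9 0.90, 0.38, 0.00; C8-N6 1.08, 0.40, 0.00; C9-N6 1.62, 2.09, 2.73.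

C8-N6 is the single bond between the carbonyl carbon and the imine nitrogen, and C8-H9 is the aldehyde carbon-hydrogen bond of the product; in the calculation, of the bonds that form or break, C8-N6, which breaks, has come furthest at the transition state, 63% of its change in bond order, and C8-H9, which forms, least, 43%. The synchronicity at the transition state is 0.89: it is counted only over the bonds that form or break (C8-H9, C9-H9 and C8-N6), not over those that only change their order, and 1 would mean that all of them have gone through the same share of their change in bond order.

Atom by atom, the IAO charge, at B3LYP-D3(BJ)/def2-SVP, in e at the reactant end of the path, the transition state, the product end: H9 0.13, -0.01, 0.09; C9 0.18, 0.23, 0.21; N6 -0.43, -0.39, -0.33; C8 0.42, 0.39, 0.26.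

H9 is the lone hydrogen on the imine carbon C9, next to the amino group, and it ends on the carbonyl carbon C8 as the aldehyde hydrogen. The computed charges show that at the transition state H9 is more negative than at the reactant end of the path, by 0.14 e, and than at the product end, by 0.10 e. Added up over the changing bonds that end at one atom, the Wiberg orders at the reactant end of the path, at the transition state and at the product end come to: H9 (C8-H9 and C9-H9): 0.90, 0.77, 0.90, lowest at the transition state. Lowest at the transition state, by 0.10 or more against both ends, in 95, neither lowest nor highest by that much in 5, highest in 0: that is how the sum of the orders of an atom's changing bonds stands in every 100 named atoms, in the steps computed for this set as this one was, that have two or more such bonds and are more negative at the transition state than at either end of the path; H9 is among the 95 with the lowest sum at the transition state.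

For this passage of H9 from C9 to C8 through the ring of four atoms, the calculation gives a barrier in electronic energy above the minimum at the reactant end of the path at ωB97M-V/def2-TZVP//B3LYP-D3(BJ)/def2-SVP in the gas phase that comes to 92.4 kcal/mol.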